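Let me read the drawing before anything else. One partner is `[CH:6]#[C:2]B(OC)OC`: a terminal alkyne, with a bare hydrogen on C6, a boron on C2 and two methoxy groups on the boron. The other partner carries the change. In the cyclopropyl member it is `[O-][N+]#CC1CC1`, and in the methyl member it is `CC#[N+][O-]`. Here is the whole reaction for the cyclopropyl member: `C1CC1[C:7]#[N+:1][O-:5].COB(OC)[C:2]#[CH:6]>>COB(OC)[c:2]1[o:5][n:1][c:7](C2CC2)[cH:6]1`. I see two bonds to make, C7-C6 and O5-C2. C7 takes a new bond to the hydrogen-bearing alkyne carbon, and O5 takes one to the boron-bearing carbon. I count the ring in the product: five atoms.

Where does the change sit? The cyclopropyl or methyl group hangs directly on C7, and C7 is a reacting atom. The alkyne partner is the same in both members.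

I turn to what one would expect from the structures alone. The forecaster reasoned that cyclopropyl would give electron density through its bent ring bonds. It reasoned that the ring could conjugate with the linear carbon-nitrogen-oxygen unit and stabilise the dipole slightly. The forecaster expected a small extra cost near the terminal hydrogen on C6. The forecaster judged that the boronic ester would not separate the pair. The forecaster concluded that the two barriers would be about the same, with the methyl member very slightly lower.

The level is ωB97M-V/def2-TZVP//B3LYP-D3(BJ)/def2-SVP in the gas phase, the energies are given in electronic energy and a barrier is counted from the separated molecules, unless something else is named. The blind forecast that the two barriers would come out about the same does not hold: the barrier in electronic energy above the separated molecules at ωB97M-V/def2-TZVP//B3LYP-D3(BJ)/def2-SVP in the gas phase for the cyclopropyl member, 10.5 kcal/mol, is lower than that for the methyl member, 11.7 kcal/mol. On the size of the gap, the blind forecast of 0.4 kcal/mol for the gap between the two barriers in electronic energy above the separated molecules at ωB97M-V/def2-TZVP//B3LYP-D3(BJ)/def2-SVP in the gas phase came out 0.8 kcal/mol too small.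

I fix the result for the pair: the barrier in electronic energy above the separated molecules at ωB97M-V/def2-TZVP//B3LYP-D3(BJ)/def2-SVP in the gas phase of the cyclopropyl member lies 1.2 kcal/mol below that of the methyl member.

Now I go to each member's transition state. The bond to ask about is C7-C6, on the atom that carries the changed group. Then comes O5-C2, at the other end of the new ring. Bond orders are Wiberg bond orders in the IAO basis, at B3LYP-D3(BJ)/def2-SVP. The two members are about the same in the C7-C6 distance, the O5-C2 distance, the mean share of their change in bond order that the two forming bonds have made and the synchronicity, all at the transition state. The transition state is early in both members.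

Where does the step end? The reaction energy in electronic energy between the separate, relaxed molecules of the two sides at ωB97M-V/def2-TZVP//B3LYP-D3(BJ)/def2-SVP in the gas phase for the methyl member, -80.1 kcal/mol, and that for the cyclopropyl member, -80.8 kcal/mol, are about the same.

I have one pair of barriers left, from the geometry step. The barrier in electronic energy above the separated molecules at B3LYP-D3(BJ)/def2-SVP in the gas phase for the cyclopropyl member, 5.4 kcal/mol, is lower than that for the methyl member, 6.5 kcal/mol.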